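What could the forecaster see? The drawn structures, the list of bonds that change, the method, the medium and the question. What not? Any computed number. I put myself in the same seat and start from the drawing.

The reactant is `CC(C)/[CH:4]=[CH:2]/[O:6][CH2:3]/[CH:1]=[CH:8]\C`. The product is `CC(C)[C@@H:4]([C@H:8](C)[CH:1]=[CH2:3])[CH:2]=[O:6]`. I walk round the reacting atoms: C4, C2, O6, C3, C1, C8. C4 bears an isopropyl group. C8 bears a methyl group. O6 links C2 to the methylene carbon C3. The bond C4-C8 forms. The bond O6-C3 breaks. C2-O6 rises to a double bond, and that gives the aldehyde. C3-C1 rises to a double bond, and that gives the vinyl end. C4-C2 drops to a single bond. C1-C8 drops to a single bond. At the saddle point the reacting atoms make a ring of six in a boat shape. That much is given.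

Now the forecast. The forecaster reasoned that the two ends which join both carry alkyl groups, so the new carbon-carbon contact should stay long at the saddle point. It reasoned that the carbon-oxygen bond would be somewhat more stretched in its own terms than the carbon-carbon bond is made, since the growing carbonyl at C2 and the allyl fragment over C3, C1 and C8 should support that imbalance. The breaking bond was therefore expected to be the shorter of the two distances, and the forming bond was expected to be noticeably longer. The forecaster pictured bond making and bond breaking as roughly midway, so it guessed a central transition state. For the barrier, the forecaster thought a usual free-energy value for this kind of rearrangement should be taken as the base, and that a penalty for the boat shape should be added on top.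

I commit to that and move on to the optimised saddle point. I check that it is a proper one: the vibrational analysis has a single imaginary frequency of 379i cm-1.

I take the forming bond. The geometry shows C4-C8 measuring 2.48 Å at the transition state. For this distance, the forecast of 2.32 Å for C4-C8 is 0.16 Å shorter than the calculated value. As a reference for where the bond ends up, I note C4-C8 measuring 1.54 Å at the product end of the path.

Next the breaking bond. It starts with O6-C3 measuring 1.42 Å at the reactant end of the path. At the top of the path I find O6-C3 measuring 2.02 Å at the transition state. The forecast of 1.95 Å for O6-C3 is 0.07 Å shorter than the calculated value and counts as a hit.

Distances are one gauge. Bond orders are another. A word on terms: by bond order is meant the Wiberg bond order in the IAO basis, by charge the IAO charge, at B3LYP-D3(BJ)/def2-SVP. The saddle point carries a C4-C8 bond order of 0.25 at the transition state and an O6-C3 bond order of 0.36. In terms of progress, C4-C8 has made 26% of its change in bond order, and O6-C3 has made 62% of its change in bond order. Averaging the pair, the two forming and breaking bonds have made 44% of their change in bond order on average. On where the saddle point sits along the path, the blind forecast that the transition state would be central holds: this is a central transition state.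

One question is left. How high is the climb? I need a convention: what follows is free energy (harmonic, 1 atm) at ωB97M-V/def2-TZVP on geometries from B3LYP-D3(BJ)/def2-SVP in the gas phase wherever nothing else is named, with each barrier counted from the minimum at the reactant end of the path. The end of the path comes with a reaction energy in free energy (harmonic, 1 atm) between the minima at the two ends of the path at ωB97M-V/def2-TZVP//B3LYP-D3(BJ)/def2-SVP in the gas phase that comes to -14.9 kcal/mol. The boat saddle point stands at a barrier of 37.2 kcal/mol in free energy (harmonic, 1 atm) above the minimum at the reactant end of the path at ωB97M-V/def2-TZVP//B3LYP-D3(BJ)/def2-SVP in the gas phase. Set against that number, the blind forecast of 34.0 kcal/mol for the barrier in free energy (harmonic, 1 atm) above the minimum at the reactant end of the path at ωB97M-V/def2-TZVP//B3LYP-D3(BJ)/def2-SVP in the gas phase lies 3.2 kcal/mol under the calculated value.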